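Which bonds have to be made and broken in `CC(C)(C)[C@@H:11]1[CH:10]=[CH:1][CH2:8][CH:5]=[CH:3]1>>CC(C)(C)[c:11]1[cH:10][cH:1][cH:8][cH:5][cH:3]1.[H][H]`?

As drawn, from left to right, this step is a loss of dihydrogen from a cyclohexa-1,4-diene to an arene. One bond forms, H11-H8, and two bonds break, H11-C11 and C8-H8. The two hydrogens that meet in H11-H8 come from two different carbons of one six-membered ring, and they leave it as the dihydrogen molecule `[H][H]`. The reactant `CC(C)(C)[CH:11]1[CH:10]=[CH:1][CH2:8][CH:5]=[CH:3]1` carries a tert-butyl group on C11, and C11 also bears H11. C8 bears H8 and a second hydrogen. C11 and C8 are joined through C10 and C1 on one side of the ring and through C3 and C5 on the other, and each of these four carbons bears one hydrogen. In the reactant, C10-C1 and C5-C3 are drawn as double bonds, while C11-C10, C11-C3, C1-C8 and C8-C5 are drawn as single bonds. The other product, `CC(C)(C)[c:11]1[cH:10][cH:1][cH:8][cH:5][cH:3]1`, is tert-butylbenzene, and its six ring bonds are drawn alike. In it C11 bears the tert-butyl group and no hydrogen, and C8 bears one hydrogen.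

The zero of every barrier is the reactant at its lowest located minimum; the level is B3LYP-D3(BJ)/def2-SVP throughout, and the kind of energy is electronic; nothing was optimised in a solvent model: the gas-phase geometries are kept, and the energy in such a model is computed on them as they are. For this step the calculation gives a barrier of 45.2 kcal/mol in the gas phase and of 44.4 kcal/mol in a conductor-like polarizable continuum model of acetonitrile: a change of -0.8 kcal/mol. Looking at all 117 counted steps of this class, the barrier shifts by a median of -0.3 kcal/mol, in eight of ten steps by -0.5 kcal/mol to -0.1 kcal/mol; this step belongs to those counted and lies below that span. As for a further step of this class, the barrier in the gas phase less 0.3 kcal/mol serves as the estimate of the one in the conductor-like model of acetonitrile; the margin that goes with the estimate is 0.2 kcal/mol (so far does the span reach from its median); no error of a continuum model is in that margin, only the spread of the shift; more than half of the median shift is margin here (0.2 kcal/mol of 0.3 kcal/mol): the direction carries to a further step, the size much less so. Worked through for this step, 45.2 kcal/mol less 0.3 kcal/mol equals 44.9 kcal/mol, and the calculation in the conductor-like model of acetonitrile has 44.4 kcal/mol, a distance of 0.5 kcal/mol, outside the margin; the barrier in the gas phase, left as it is, lies 0.8 kcal/mol from the value computed in the conductor-like model of acetonitrile.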